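`CC(=O)[N-:1][N+:9](C)=[CH2:7].CC(=O)O[CH:8]=[CH2:2]`

Bonds to make: C7-C2 and N1-C8, in `CC(=O)[N-:1][N+:9](C)=[CH2:7].CC(=O)O[CH:8]=[CH2:2]>>CC(=O)O[C@@H:8]1[N:1](C(C)=O)[N:9](C)[CH2:7][CH2:2]1`. As drawn, from left to right, this step is a 1,3-dipolar cycloaddition of an azomethine imine to an alkene.

Take the molecule with the two nitrogens, `CC(=O)[N-:1][N+:9](C)=[CH2:7]`. Its reacting chain runs from N1 through N9 to C7. N1 carries the formal negative charge and an acetyl group. N9 carries the formal positive charge and a methyl group, and it is double-bonded to C7, a methylene end. The other molecule, `CC(=O)O[CH:8]=[CH2:2]`, is an alkene with its double bond between C2 and C8. C2 is a methylene end, and C8 carries one hydrogen and the acetoxy group, attached through its ester oxygen. In the same step, C7-N9 drops to a single bond and C2-C8 drops to a single bond. The saddle point of this step has the exo shape, with the acetoxy group as the reference group. New in `CC(=O)O[C@@H:8]1[N:1](C(C)=O)[N:9](C)[CH2:7][CH2:2]1` is a five-membered ring made of N1, N9, C7, C2 and C8, and neither nitrogen bears a formal charge now. N1 bears N9, C8 and the acetyl group; N9 bears N1, C7 and the methyl group. C8 is now a stereocentre, bearing N1, C2, the acetoxy group and its hydrogen. C7 and C2 are neighbouring methylene groups of the ring.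

In this class two molecules meet at the saddle point; level, geometries and harmonic frequencies: B3LYP-D3(BJ)/def2-SVP; ideal gases, 298.15 K, 1 atm each; barriers count from the separated molecules. A Gibbs free energy of activation adds to the electronic barrier the changes in zero-point energy, thermal enthalpy and, times minus the temperature, entropy. +15.2 kcal/mol: that is the correction of this step, whose barrier is 4.3 kcal/mol in electronic energy and 19.5 kcal/mol in free energy. By itself the entropy term is +14.3 kcal/mol: two molecules that moved freely are one unit at the saddle point, and that motion is now vibration. 101 of this class's steps give a median correction of +14.6 kcal/mol; their middle four fifths span +13.8 kcal/mol to +15.4 kcal/mol; the step told here lies inside that range. An estimate for a further step of the class: its electronic barrier and 14.6 kcal/mol on top, give or take 0.8 kcal/mol; at least four counted steps in five bear that out. On this step the rule predicts 18.9 kcal/mol, the calculation finds 19.5 kcal/mol, 0.6 kcal/mol away, inside the margin.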